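`COc1cccc([C:6]#[N+:3][CH-:8][C:1](C2CC2)=[O:4])c1`

The question is what the barrier of the ring closure below comes to, and how far its value depends on the level of theory chosen for the energies.

C6 bears a phenyl ring with a methoxy group on it and is triple-bonded to N3, which holds the formal positive charge. N3 is joined to C8, a carbon with one hydrogen and the formal negative charge. C8 is bonded to the carbonyl carbon C1, which bears the cyclopropyl ring and is double-bonded to O4. The step as drawn is `COc1cccc([C:6]#[N+:3][CH-:8][C:1](C2CC2)=[O:4])c1>>COc1cccc(-[c:6]2[n:3][cH:8][c:1](C3CC3)[o:4]2)c1`. The step drawn here, read from left to right, is a ring closure of a C-acyl nitrile ylide to an oxazole.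

One bond forms, C6-O4. C6-N3 drops to a double bond, C1-O4 drops to a single bond and C8-C1 rises to a double bond. The product as drawn contains a five-membered ring in which oxygen and nitrogen are separated by one carbon, and the methoxy-bearing phenyl ring and the cyclopropyl ring both stay on it.

Two things are open. How high is the saddle point on the way to this ring? Does that height stay the same when the energies of the same structures come from another level?

A barrier needs a stated convention: unless the sentence names something else, read every energy as electronic energy at ωB97M-V/def2-TZVP on geometries from B3LYP-D3(BJ)/def2-SVP in the gas phase and every barrier as measured from the minimum at the reactant end of the path. The closure of the ring meets a barrier that comes to 0.7 kcal/mol above the minimum at the reactant end of the path, in electronic energy at ωB97M-V/def2-TZVP//B3LYP-D3(BJ)/def2-SVP in the gas phase.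

For the second question, four levels stand side by side: the barrier in electronic energy above the minimum at the reactant end of the path in the gas phase, always with the saddle point and the minima on both sides as optimised at B3LYP-D3(BJ)/def2-SVP, comes to 1.2 kcal/mol at B3LYP-D3(BJ)/def2-SVP, 0.5 kcal/mol at B3LYP-D3(BJ)/6-31G(d), 1.4 kcal/mol at PBE0-D3(BJ)/def2-SVP and 0.7 kcal/mol at ωB97M-V/def2-TZVP. How large is each shift against the level of the geometries? Changing the basis set alone, set against B3LYP-D3(BJ)/def2-SVP, B3LYP-D3(BJ)/6-31G(d)//B3LYP-D3(BJ)/def2-SVP moves the barrier, counted from the minimum at the reactant end of the path, by 0.7 kcal/mol: the two values count as about the same; both barriers are in electronic energy in the gas phase. Turning to the second functional, set against B3LYP-D3(BJ)/def2-SVP, PBE0-D3(BJ)/def2-SVP//B3LYP-D3(BJ)/def2-SVP moves the barrier, counted from the minimum at the reactant end of the path, by 0.2 kcal/mol: the two values count as about the same; both barriers are in electronic energy in the gas phase.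

Where does the step lead? The closure has a reaction energy of -45.5 kcal/mol between the minima at the two ends of the path, in electronic energy at ωB97M-V/def2-TZVP//B3LYP-D3(BJ)/def2-SVP in the gas phase. The same closure has a reaction energy of -37.5 kcal/mol between the minima at the two ends of the path, in electronic energy at B3LYP-D3(BJ)/def2-SVP in the gas phase.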